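In `C[SiH:7](C)[CH2:3][C:4](C(F)F)=[O:8]` the silicon Si7 carries two methyl groups and one hydrogen and is bonded to the methylene carbon C3. C3 is bonded to the carbonyl carbon C4, and C4 bears the oxygen O8 and a difluoromethyl group. The reaction as drawn is `C[SiH:7](C)[CH2:3][C:4](C(F)F)=[O:8]>>C[SiH:7](C)[O:8][C:4](C(F)F)=[CH2:3]`. The step drawn here, read from left to right, is a 1,3-shift of a silyl group from carbon to oxygen. The bond Si7-O8 forms and Si7-C3 breaks, while C4-O8 drops to a single bond and C3-C4 rises to a double bond.

From these structures the forecaster reasoned that silicon would readily expand its coordination. It reasoned that the lone pair on O8 would begin to bind Si7 before Si7-C3 let go. The forecaster expected Si7-O8 to lead and Si7-C3 to lag within a single event. With no intermediate to stop at, the path should run in one stage through one transition state. The forecaster reasoned that a downhill step would pull the transition state toward the reactant side. It also reasoned that the cyclic arrangement of Si7, C3, C4 and O8 would force progress in both bonds, and it concluded that the transition state would be central. The forecaster judged the height of the barrier from what such cyclic silyl shifts should cost.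

Energies along the path follow one convention: barriers are counted from the minimum at the reactant end of the path; unless something else is named they are given in electronic energy, in the gas phase, at B3LYP-D3(BJ)/def2-SVP. Bond orders are Wiberg bond orders in the IAO basis. As for the shape of the path, the blind forecast that the path would run in one stage holds: the path has a single stage.

Around Si7, 1% into the stretch of the path in which the bonds change, the electronic energy at B3LYP-D3(BJ)/def2-SVP in the gas phase stands at 14.9 kcal/mol above the minimum at the reactant end of the path; Si7-O8 is 2.49 Å long (bond order 0.07), Si7-C3 is 1.95 Å long (0.78). Where does the transition state lie? The transition state lies at 53% of the stretch of the path in which the bonds change. How far have the bonds come at that point? The blind forecast that the transition state would be central holds: the two forming and breaking bonds have made 53% of their change in bond order at the transition state, on average: by that measure (under 40% early, over 60% late) it is central; where it lies on the way, in per cent of the stretch, is another measure.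

Do Si7-O8 and Si7-C3 change together or one after the other? Si7-O8 reaches half of its change at 53% of the stretch of the path in which the bonds change; Si7-C3 reaches half of its change at 48% of that stretch. The blind forecast that Si7-O8 would change before Si7-C3 along the path stays open: the calculation does not settle it.

How high is the transition state? The calculation arrives at a barrier in electronic energy above the minimum at the reactant end of the path at ωB97M-V/def2-TZVP//B3LYP-D3(BJ)/def2-SVP in the gas phase that comes to 33.4 kcal/mol. Beside it stands a barrier in electronic energy above the minimum at the reactant end of the path at B3LYP-D3(BJ)/def2-SVP in the gas phase that comes to 37.0 kcal/mol. The blind forecast of 28.0 kcal/mol for the barrier in electronic energy above the minimum at the reactant end of the path at B3LYP-D3(BJ)/def2-SVP in the gas phase was 9.0 kcal/mol too low.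

Then, for Si7-O8 and Si7-C3, 97% into the stretch of the path in which the bonds change, the electronic energy at B3LYP-D3(BJ)/def2-SVP in the gas phase stands at 16.1 kcal/mol above the minimum at the reactant end of the path; Si7-O8 is 1.78 Å long (bond order 0.67), Si7-C3 is 2.75 Å long (0.03). At 97% of that stretch the path is not yet at its end: the energy there lies 25.9 kcal/mol above the minimum at the product end of the path. The whole step has a reaction energy of -9.8 kcal/mol in electronic energy between the minima at the two ends of the path at B3LYP-D3(BJ)/def2-SVP in the gas phase.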